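In the reaction `C[Si](C)(C)C[C@@:9]1(C)[CH:7]=[CH:1][C:6]1=O>>C[Si](C)(C)C/[C:9](C)=[CH:7]/[CH:1]=[C:6]=O`, the quaternary ring carbon C9 carries a methyl group and a trimethylsilylmethyl group, whose silicon stands one methylene away from C9. Within the ring, C9 is bonded to the carbonyl carbon C6 on one side and to the alkene carbon C7 on the other. C7 and its neighbour C1 each bear one hydrogen and share the ring double bond, and C1 closes the ring at C6. The reactant is a four-membered cyclic ketone with a stereocentre at C9. The ring opens when the single bond C6-C9 breaks. In the same step, C1-C7 drops to a single bond. C7-C9 rises to a double bond, and C6-C1 rises to a double bond. The product is an open-chain ketene: C6 now bears two double bonds, one to its oxygen and one to C1, and C1 keeps a single hydrogen. C9 is now an alkene carbon and no longer a stereocentre, and its trimethylsilylmethyl group stands trans to C1 across the new double bond to C7.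

We have computed 33 reactions of this reaction's class ourselves and counted them into a card (the numbers of one class's reactions, counted together); as drawn, each of them is an electrocyclic ring opening of a cyclobutenone to a vinylketene; all of them start from a cyclobutenone with one group or two groups at position 4 and a substituted alkyl group at position 2, 3 or 4; where a reaction has more than one path, the card counts the one that forms the new stereogenic double bond in the (E) form. A barrier counts from the minimum at the reactant end of the path; all energies are electronic, at ωB97M-V/def2-TZVP//B3LYP-D3(BJ)/def2-SVP in the gas phase. The card's barriers have a median of 28.2 kcal/mol; eight of ten lie between 26.1 kcal/mol and 30.9 kcal/mol. Estimating each member by the median of all the others gives a mean absolute error of 1.8 kcal/mol, and 67% of the members come out within two kcal/mol. The estimate for this reaction is 28.2 kcal/mol: the median of the members beside it. This reaction's calculated barrier is 28.7 kcal/mol. Held against the range that eight in ten of the card's barriers fill, this barrier lies inside it. The estimate is 0.5 kcal/mol too low; this miss is smaller than the card's mean error, 1.8 kcal/mol. At the saddle point, C6-C9 spans 2.08 Å to 2.17 Å over the card's middle eight tenths, is estimated at 2.13 Å and calculated at 2.11 Å.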